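In `CCOC(=O)/[CH:3]=[CH:8]/[CH2:9][S:2][C:5]#[N:6]>>CCOC(=O)[C@H:3]([CH:8]=[CH2:9])[N:6]=[C:5]=[S:2]`, the ester group sits on C3, one end of the double bond C3-C8, and C9 is a methylene end that carries S2 with its cyano group. On the right side, C3 bears the ester group, the vinyl group and N6, and S2 is the end atom of the isothiocyanate group. The step drawn here, read from left to right, is a [3,3]-sigmatropic rearrangement of an allylic cyanate or thiocyanate to an isocyanate or isothiocyanate. N6-C3 forms and S2-C9 breaks, and the reacting atoms make a ring of six atoms at the transition state. C8-C3 drops to a single bond and C9-C8 rises to a double bond. C5-S2 rises to a double bond, and the triple bond N6-C5 becomes a double bond.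

The forecaster reasoned that the isothiocyanate should be the more stable isomer. It reasoned that the ester group would lose its conjugation with the double bond. The forecaster judged that this loss would cancel part of the gain. The product should still end below the reactant. The forecaster thought that sulfur bonds would break easily. It reasoned that the ester group on C3 could accept partial negative charge at the transition state. The forecaster assumed that the s-cis geometry would cost some energy for folding the allyl chain.

For the height of the climb, energies are given in electronic energy at ωB97M-V/def2-TZVP//B3LYP-D3(BJ)/def2-SVP in the gas phase and a barrier is counted from the reactant at its lowest located minimum, unless something else is named. The calculation gives a barrier of 29.0 kcal/mol above the reactant at its lowest located minimum, in electronic energy at ωB97M-V/def2-TZVP//B3LYP-D3(BJ)/def2-SVP in the gas phase. The blind forecast of 28.0 kcal/mol for the barrier in electronic energy above the reactant at its lowest located minimum at ωB97M-V/def2-TZVP//B3LYP-D3(BJ)/def2-SVP in the gas phase turned out 1.0 kcal/mol too low, which counts as a hit.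

The ladder of energies starts with a barrier of 28.5 kcal/mol above the reactant at its lowest located minimum, in electronic energy with zero-point energy at ωB97M-V/def2-TZVP//B3LYP-D3(BJ)/def2-SVP in the gas phase. Next stands a barrier of 28.0 kcal/mol above the reactant at its lowest located minimum, in enthalpy at ωB97M-V/def2-TZVP//B3LYP-D3(BJ)/def2-SVP in the gas phase. Free energy comes as a barrier of 29.9 kcal/mol above the reactant at its lowest located minimum, in free energy (harmonic, 1 atm) at ωB97M-V/def2-TZVP//B3LYP-D3(BJ)/def2-SVP in the gas phase. The treatment of low modes brings a barrier of 29.3 kcal/mol above the reactant at its lowest located minimum, in free energy (low modes after Grimme, 1 atm) at ωB97M-V/def2-TZVP//B3LYP-D3(BJ)/def2-SVP in the gas phase. The standard state names the pressure or concentration at which each dissolved species is taken to stand when its free energy is quoted. The two free energies on the concentration scale are a barrier of 29.9 kcal/mol above the reactant at its lowest located minimum, in free energy (harmonic, 1 M) at ωB97M-V/def2-TZVP//B3LYP-D3(BJ)/def2-SVP in the gas phase and a barrier of 29.3 kcal/mol above the reactant at its lowest located minimum, in free energy (low modes after Grimme, 1 M) at ωB97M-V/def2-TZVP//B3LYP-D3(BJ)/def2-SVP in the gas phase.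

The choice of method is the next question, and one set of structures, the saddle point and the minima on both sides as optimised at B3LYP-D3(BJ)/def2-SVP, gives a barrier in electronic energy above the reactant at its lowest located minimum in the gas phase of 19.8 kcal/mol at B3LYP-D3(BJ)/def2-SVP, 27.1 kcal/mol at M06-2X/6-31G(d), 28.3 kcal/mol at M06-2X/def2-TZVP, 27.5 kcal/mol at ωB97X-D/def2-SVP and 29.0 kcal/mol at ωB97M-V/def2-TZVP. Level by level, set against B3LYP-D3(BJ)/def2-SVP, M06-2X/6-31G(d)//B3LYP-D3(BJ)/def2-SVP raises the barrier, counted from the reactant at its lowest located minimum, by 7.3 kcal/mol; both barriers are in electronic energy in the gas phase. Likewise, set against B3LYP-D3(BJ)/def2-SVP, M06-2X/def2-TZVP//B3LYP-D3(BJ)/def2-SVP raises the barrier, counted from the reactant at its lowest located minimum, by 8.5 kcal/mol; both barriers are in electronic energy in the gas phase. In the same way, set against B3LYP-D3(BJ)/def2-SVP, ωB97X-D/def2-SVP//B3LYP-D3(BJ)/def2-SVP raises the barrier, counted from the reactant at its lowest located minimum, by 7.7 kcal/mol; both barriers are in electronic energy in the gas phase.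

The medium comes at the end of this survey, and at B3LYP-D3(BJ)/def2-SVP, in electronic energy, a conductor-like polarizable continuum model of acetonitrile in place of the gas phase raises the barrier, counted from the reactant at its lowest located minimum, by 1.8 kcal/mol. Next, at B3LYP-D3(BJ)/def2-SVP, in electronic energy, the SMD (solvation model based on density) continuum model of acetonitrile in place of the gas phase moves the barrier, counted from the reactant at its lowest located minimum, by 0.7 kcal/mol: the two values count as about the same. In a further medium, at B3LYP-D3(BJ)/def2-SVP, in electronic energy, the SMD (solvation model based on density) continuum model of toluene in place of the gas phase moves the barrier, counted from the reactant at its lowest located minimum, by 0.1 kcal/mol: the two values count as about the same.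

The step ends with a 0.8 kcal/mol reaction energy between the minima at the two ends of the path, in electronic energy at ωB97M-V/def2-TZVP//B3LYP-D3(BJ)/def2-SVP in the gas phase. The geometry's own level has a -5.9 kcal/mol reaction energy between the minima at the two ends of the path, in electronic energy at B3LYP-D3(BJ)/def2-SVP in the gas phase. The calculation also has a 0.0 kcal/mol reaction energy between the reactant and the product, each at its lowest located minimum, in electronic energy at ωB97M-V/def2-TZVP//B3LYP-D3(BJ)/def2-SVP in the gas phase. The blind forecast of -6.0 kcal/mol for the reaction energy in electronic energy between the reactant and the product, each at its lowest located minimum at ωB97M-V/def2-TZVP//B3LYP-D3(BJ)/def2-SVP in the gas phase turned out 6.0 kcal/mol too low.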